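Student: Can you take me through this ring closure?

Tutor: How close do the radical carbon and the allyl group stand at the transition state, and what does reaching it cost? Begin with the drawing: `c12c3cc(O)c(c1c(O)c([c:8]c2C=C1C(=O)c2c(N([C@H]13)S(c1ccc(cc1)C)(=O)=O)cccc2)OC[CH:4]=[CH2:6])O>>Oc1cc2c3c(C=C4[C@H]2N(c2ccccc2C4=O)S(=O)(=O)c2ccc(cc2)C)[c:8]2c(OC[C@@H:4]2[CH2:6])c(c3c1O)O`

This is a five-membered ring closure by an aryl radical on an allyl group.

Look at the left side. C8 is a ring carbon of the aromatic system that carries no hydrogen and holds the unpaired electron. The ring carbon next to it bears an oxygen, and that oxygen carries the allyl group: a methylene, then C4, then the terminal C6, with C4 and C6 joined by a double bond. The oxygen-bearing carbon has a second ring neighbour with a hydroxyl group.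

Now the right side. C8 is bonded to C4, and C6 is a methylene on C4 that carries the unpaired electron. C4-C8 forms, and C6-C4 becomes a single bond.

Two questions come out of this drawing. How far apart are C4 and C8 in the transition structure? And how long is C6-C4 there, set beside the reactant and the product?

In the reactant, the allyl group has a C6-C4 distance of 1.32 Å in the path's first minimum. The transition state has C4-C8 at 2.33 Å in the transition state and C6-C4 measuring 1.34 Å at the saddle point. The product has C4-C8 at 1.52 Å at the product end of the path and C6-C4 measuring 1.48 Å at the path's product end.

That leaves the energies: how large is the barrier, and what separates reactant from product? For these, barriers count from the reactant-side minimum, as gas-phase electronic energy. Both energies and geometries come from a neural network potential, OrbMol v2. The ring closure has a 2.8 kcal/mol barrier. The step has a reaction energy that comes to -32.1 kcal/mol between the two end minima. The barrier belongs to one starting conformer. The potential stands in for ωB97M-V/def2-TZVPD.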